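Before any energy is quoted, what do the drawn structures themselves say? The reactant `[H]/N=C(\C=O)C(C)(C)C`, with labels `[H]/N=[C:6](\[CH:2]=[O:9])[C:5](C)(C)[CH3:4]`, has an imine carbon, C6, that carries two groups. On one side stands the aldehyde group, carbon C2 with its oxygen O9. On the other side stands a tert-butyl group, whose quaternary carbon is C5. One of the methyl groups on C5 is C4, and one of its hydrogens is H4.

The products are `[CH2:4]=[C:5](C)C` and `N=[C:6]=[CH:2][OH:9]`. What has to happen to the bonds to get there? O9-H4 forms, C4-H4 breaks and C5-C6 breaks. C5-C4 rises to a double bond, C6-C2 rises to a double bond, and C2-O9 drops to a single bond. At the saddle point the reacting atoms H4, C4, C5, C6, C2 and O9 form a ring of six atoms.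

Three things are open. How high is the barrier of this fragmentation? What does the reaction cost from one end of the path to the other? And how much do both numbers move when the level changes? An energy means nothing until its convention is fixed: unless something else is named, an energy here is an electronic energy at B3LYP-D3(BJ)/def2-SVP in the gas phase, and a barrier is counted from the minimum at the reactant end of the path.

The saddle point and the minima on both sides were optimised at B3LYP-D3(BJ)/def2-SVP, and for the step the calculation gives a barrier in electronic energy above the minimum at the reactant end of the path at B3LYP-D3(BJ)/def2-SVP in the gas phase that comes to 65.0 kcal/mol. Between the ends it finds a reaction energy of 41.6 kcal/mol in electronic energy between the minima at the two ends of the path at B3LYP-D3(BJ)/def2-SVP in the gas phase.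

What does a single point on these geometries give at the next level? The calculation then gives a barrier in electronic energy above the minimum at the reactant end of the path at B3LYP/def2-SVP//B3LYP-D3(BJ)/def2-SVP in the gas phase that comes to 64.8 kcal/mol. As for the shift, set against B3LYP-D3(BJ)/def2-SVP, B3LYP/def2-SVP//B3LYP-D3(BJ)/def2-SVP moves the barrier, counted from the minimum at the reactant end of the path, by 0.2 kcal/mol, which counts as about the same, both in electronic energy in the gas phase. The ends of the path are now separated by a reaction energy of 39.3 kcal/mol in electronic energy between the minima at the two ends of the path at B3LYP/def2-SVP//B3LYP-D3(BJ)/def2-SVP in the gas phase.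

What comes next in line? Here the calculation gives a barrier in electronic energy above the minimum at the reactant end of the path at M06-2X/def2-TZVP//B3LYP-D3(BJ)/def2-SVP in the gas phase that comes to 70.6 kcal/mol. In the comparison, set against B3LYP-D3(BJ)/def2-SVP, M06-2X/def2-TZVP//B3LYP-D3(BJ)/def2-SVP raises the barrier, counted from the minimum at the reactant end of the path, by 5.6 kcal/mol, both in electronic energy in the gas phase. For the whole step it gives a reaction energy of 39.6 kcal/mol in electronic energy between the minima at the two ends of the path at M06-2X/def2-TZVP//B3LYP-D3(BJ)/def2-SVP in the gas phase.

One level is still to be asked. For the step from end to end the calculation gives a reaction energy of 42.3 kcal/mol in electronic energy between the minima at the two ends of the path at ωB97M-V/def2-TZVP//B3LYP-D3(BJ)/def2-SVP in the gas phase. For the climb it gives a barrier in electronic energy above the minimum at the reactant end of the path at ωB97M-V/def2-TZVP//B3LYP-D3(BJ)/def2-SVP in the gas phase that comes to 72.8 kcal/mol. And the shift? Set against B3LYP-D3(BJ)/def2-SVP, ωB97M-V/def2-TZVP//B3LYP-D3(BJ)/def2-SVP raises the barrier, counted from the minimum at the reactant end of the path, by 7.8 kcal/mol, both in electronic energy in the gas phase.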